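A forecaster of this step could see the two drawn structures and the list of bonds that change, and it could see no number from the calculation.

The step as drawn is `C[C:4](=O)[C:7]1(C)C[C:6](C)=[N:3][O:8]1>>C[C:4](=O)[C@:6]1(C)C[C-:7](C)[O+:8]=[N:3]1`.

On the left stands a five-membered ring made of C7, a methylene carbon, C6, N3 and O8. C7 carries a methyl group, the ring oxygen O8 and the acetyl group, which is attached through its carbonyl carbon C4. C6 carries a methyl group and is double bonded to N3. On the right C6 is a saturated carbon bonded to C4, its methyl group, the methylene carbon and N3. C7 is drawn with a formal negative charge, and O8 is drawn with a formal positive charge and a double bond to N3. So C7-C4 breaks, C4-C6 forms and C6-N3 drops to a single bond. The acetyl group moves between two ring carbons that are linked through the one methylene carbon.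

How costly should such a shift be, and what should its transition state look like? The forecaster pictured C4 bridging C7 and C6 across the methylene carbon, partially bonded to both. It reasoned that the right-hand structure would be a charge-separated species, with the negative charge on a carbon that would have no acceptor beyond the neighbouring oxygen. It judged that this product would lie far above the reactant. The forecaster thought the acetyl carbonyl and the methyl groups would give some help. It argued that this help would not make up for breaking a strong carbon-carbon bond and building the charge separation. It expected a barrier that pays for both. From so uphill a product the forecaster inferred a late transition state. It expected C4-C6 to be close to complete and C7-C4 to be already long. The bridging arrangement should force both distances beyond those of relaxed single bonds.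

What does the path look like? The path has a single stage, and the calculation finds a single imaginary frequency of 466i cm-1. Which bonds carry that motion? Of the stretching of the two forming and breaking bonds in the imaginary mode, C4-C6 makes up 64%, and of the stretching of the two forming and breaking bonds in the imaginary mode, C7-C4 makes up 36%.

How long are the two contacts of C4 along the path? The optimised structures give C7-C4 at 1.55 Å at the reactant end of the path and C7-C4 at 2.30 Å at the transition state. The forecast of 2.10 Å for C7-C4 is 0.20 Å shorter than the calculated value. On the other side of C4 the computed path has C4-C6 at 1.55 Å at the product end of the path and C4-C6 at 1.90 Å at the transition state. The forecast of 1.70 Å for C4-C6 is 0.20 Å shorter than the calculated value. Side by side, C4-C6 at the transition state, 1.90 Å, is shorter than C7-C4, 2.30 Å.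

The question now is the bond orders: bond orders are Wiberg bond orders in the IAO basis and charges are IAO charges, at B3LYP-D3(BJ)/def2-SVP. The two contacts of C4 show a C4-C6 bond order of 0.52 at the transition state and a C7-C4 bond order of 0.28. Within the ring the calculation has a C7-O8 bond order of 1.16 and a C6-N3 bond order of 1.28. Measured against the two ends of the path, C4-C6 stands at 57% of its change in bond order, and C7-C4 stands at 71% of its change in bond order. The two forming and breaking bonds have made 64% of their change in bond order on average. The blind forecast that the transition state would be late holds: the transition state is late.

What does the step cost in energy? Barriers are counted from the minimum at the reactant end of the path; unless something else is named they are given in electronic energy, in the gas phase, at ωB97M-V/def2-TZVP//B3LYP-D3(BJ)/def2-SVP. The balance of the step is a reaction energy in electronic energy between the minima at the two ends of the path at ωB97M-V/def2-TZVP//B3LYP-D3(BJ)/def2-SVP in the gas phase that comes to 48.0 kcal/mol. The barrier in electronic energy above the minimum at the reactant end of the path in the gas phase, always with the saddle point and the minima on both sides as optimised at B3LYP-D3(BJ)/def2-SVP, comes to 58.9 kcal/mol at B3LYP-D3(BJ)/def2-SVP, 64.5 kcal/mol at M06-2X/def2-TZVP and 64.2 kcal/mol at ωB97M-V/def2-TZVP. The blind forecast of 54.0 kcal/mol for the barrier in electronic energy above the minimum at the reactant end of the path at ωB97M-V/def2-TZVP//B3LYP-D3(BJ)/def2-SVP in the gas phase lies 10.2 kcal/mol under the calculated value.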